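If I keep one set of structures for this rearrangement at sulfur and change the level of theory, how far does the barrier differ?

Start with the drawing: `CC(C)[C:8]#[C:4][CH2:6][O:2][S@:1](C)=O>>CC(C)[C:8](=[C:4]=[CH2:6])[S@@:1](C)(=O)=[O:2]`. On the left, C8 carries an isopropyl group and is triply bonded to C4. C4 is joined to the methylene carbon C6, C6 carries O2, and O2 is bonded to S1. S1 bears a methyl group and another oxygen, doubly bonded. On the right, S1 sits on C8, next to the isopropyl group, and it still bears the methyl group and that other oxygen. C4 stands between two double bonds, and C6 has become a methylene end.

As drawn, from left to right, this step is a [2,3] rearrangement of a propargyl sulfinate to an allenyl sulfone.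

Reading across the arrow, C8-S1 forms and C6-O2 breaks. C4-C6 rises to a double bond, O2-S1 rises to a double bond, and the triple bond C8-C4 becomes a double bond. S1 stays bonded to O2 on both sides, and the carbon chain leaves O2 at C6 and takes S1 at C8. At the saddle point the reacting atoms S1, O2, C6, C4 and C8 form a ring of five atoms. The saddle point and the minima on both sides were optimised at B3LYP-D3(BJ)/def2-SVP in the gas phase, and every other level here is a single point on those structures.

That leaves three questions. How high is the saddle point above `CC(C)C#CCO[S@](C)=O`? Where does `C=C=C(C(C)C)S(C)(=O)=O` lie against `CC(C)C#CCO[S@](C)=O`? And how far do these numbers differ from level to level?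

Unless something else is named, an energy here is an electronic energy at B3LYP-D3(BJ)/def2-SVP in the gas phase, and a barrier is counted from the reactant at its lowest located minimum. For this saddle point the calculation gives a 33.6 kcal/mol barrier above the reactant at its lowest located minimum, in electronic energy at B3LYP-D3(BJ)/def2-SVP in the gas phase. For the whole step there is a reaction energy of 0.6 kcal/mol between the reactant and the product, each at its lowest located minimum, in electronic energy at B3LYP-D3(BJ)/def2-SVP in the gas phase.

Now the single points, one after another, on the same structures.

The opening single point yields a 34.5 kcal/mol barrier above the reactant at its lowest located minimum, in electronic energy at B3LYP/6-31G(d)//B3LYP-D3(BJ)/def2-SVP in the gas phase. For the whole step it has a reaction energy of 1.0 kcal/mol between the reactant and the product, each at its lowest located minimum, in electronic energy at B3LYP/6-31G(d)//B3LYP-D3(BJ)/def2-SVP in the gas phase. From B3LYP-D3(BJ)/def2-SVP to B3LYP/6-31G(d)//B3LYP-D3(BJ)/def2-SVP the barrier, counted from the reactant at its lowest located minimum, moves by 0.9 kcal/mol, which counts as about the same; both barriers are in electronic energy in the gas phase.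

Turning to the next one, the calculation arrives at a 28.4 kcal/mol barrier above the reactant at its lowest located minimum, in electronic energy at PBE0-D3(BJ)/def2-TZVP//B3LYP-D3(BJ)/def2-SVP in the gas phase. Its counterpart for the whole step is a reaction energy of -14.6 kcal/mol between the reactant and the product, each at its lowest located minimum, in electronic energy at PBE0-D3(BJ)/def2-TZVP//B3LYP-D3(BJ)/def2-SVP in the gas phase. From B3LYP-D3(BJ)/def2-SVP to PBE0-D3(BJ)/def2-TZVP//B3LYP-D3(BJ)/def2-SVP the barrier, counted from the reactant at its lowest located minimum, falls by 5.2 kcal/mol; both barriers are in electronic energy in the gas phase.

The final single point brings a 39.6 kcal/mol barrier above the reactant at its lowest located minimum, in electronic energy at ωB97X-D/def2-SVP//B3LYP-D3(BJ)/def2-SVP in the gas phase. Across the step it has a reaction energy of 0.5 kcal/mol between the reactant and the product, each at its lowest located minimum, in electronic energy at ωB97X-D/def2-SVP//B3LYP-D3(BJ)/def2-SVP in the gas phase. From B3LYP-D3(BJ)/def2-SVP to ωB97X-D/def2-SVP//B3LYP-D3(BJ)/def2-SVP the barrier, counted from the reactant at its lowest located minimum, rises by 6.0 kcal/mol; both barriers are in electronic energy in the gas phase.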